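In the reaction as drawn, `O=C1CC[N+:7](=[CH2:9])[N-:4]1.COB(OC)[CH:6]=[CH2:3]>>COB(OC)[C@H:6]1[CH2:9][N:7]2CCC(=O)[N:4]2[CH2:3]1`, a carbonyl group stands next to N4 and a dimethoxyboryl group stands on C6. As drawn, from left to right, this step is a 1,3-dipolar cycloaddition of an azomethine imine to an alkene.

The left side holds two molecules. One of them, `[CH2:9]=[N+:7]1CCC(=O)[N-:4]1`, contains a five-membered ring of three carbons and two nitrogens. In this ring N7 carries the formal positive charge and a double bond to C9, a methylene carbon outside the ring. N4, bonded to N7 and to the carbonyl carbon, carries the formal negative charge. The other molecule, `[CH2:3]=[CH:6]B(OC)OC`, is an alkene: C6 bears the boron and one hydrogen, and C3 is a terminal methylene carbon. The right side holds a single molecule, `COB(OC)[C@H:6]1[CH2:9][N:7]2CCC(=O)[N:4]2[CH2:3]1`, with two five-membered rings that share a nitrogen-nitrogen bond. Two bonds form, C9-C6 and N4-C3. C9-N7 drops to a single bond, and C6-C3 drops to a single bond. Neither N4 nor N7 carries a formal charge on the product side. There C9 is a methylene carbon between N7 and C6, and C3 is a methylene carbon between N4 and C6. C6 bears the boron and one hydrogen, and it has a drawn configuration.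

Reaction energies are differences between the separate, relaxed molecules of the two sides; the comparison is of electronic energies in the gas phase; the geometries come from B3LYP-D3(BJ)/def2-SVP and stay the same at both levels. For this step the calculation gives a reaction energy of -41.3 kcal/mol at B3LYP-D3(BJ)/def2-SVP and of -43.8 kcal/mol at ωB97M-V/def2-TZVP; that is a shift of -2.5 kcal/mol. Within the class, over 238 counted steps, shifts run from -2.9 kcal/mol to -0.7 kcal/mol in eight cases of ten, with a median of -1.9 kcal/mol; among those counted, this step lies inside that span. On a further step of the class, take 1.9 kcal/mol off the value at B3LYP-D3(BJ)/def2-SVP, and the result estimates its reaction energy at ωB97M-V/def2-TZVP, give or take 1.2 kcal/mol, that span's farthest reach from its median; what the margin covers is the shift's spread among the counted steps, not the error of either level. This step by the rule: -41.3 kcal/mol less 1.9 kcal/mol comes to -43.2 kcal/mol, against -43.8 kcal/mol at ωB97M-V/def2-TZVP, a gap of 0.6 kcal/mol, inside the margin.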